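Begin with the groups you can read off the drawing: `CC(C)(C)[C+]([CH:4]=[CH2:5])/[CH:9]=[CH:3]/F>>CC(C)(C)C1=[CH:9][C@@H:3](F)[CH2:5][CH+:4]1`. A tert-butyl group sits on the unlabelled carbon that bears the positive charge, and a fluorine sits on C3, at the end of one arm of the cation. As drawn, from left to right, this step is a 4 pi electrocyclic ring closure of a pentadienyl cation.

What is the reactant, then? It is an open chain of five carbons, running C5, C4, the charged carbon, C9, C3, with the charged carbon in the middle. Two double bonds flank that centre: one between C4 and C5, the other between C9 and C3. The fluorine and the central carbon are drawn trans across the second of these. C5 is a methylene end with two hydrogens. C3, the other end, carries one hydrogen and the fluorine. C4 and C9 carry one hydrogen each, and nothing beyond hydrogen stands on C4, C5 or C9.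

Which atoms meet? The two ends of the chain, C3 and C5. C5-C3 forms, and it is the one new bond of the step. What happens to the two double bonds? C5-C4 drops to a single bond, and C9-C3 drops to a single bond.

And what do you find in the product? It holds a five-membered carbon ring. A new double bond joins C9 to the carbon with the tert-butyl group, C3 is a stereocentre as drawn, and the formal positive charge stands on C4.

Gas phase, electronic energies, barriers from the reactant at its lowest located minimum; the geometries come from B3LYP-D3(BJ)/def2-SVP. At M06-2X/def2-TZVP this step's barrier is 9.6 kcal/mol, at ωB97M-V/def2-TZVP 8.7 kcal/mol: a move by -0.9 kcal/mol. Of its class 188 steps are computed alike: for them that move has a median of -1.2 kcal/mol, and eight of ten lie between -1.7 kcal/mol and -0.8 kcal/mol: this step lies inside that span. For a next step of this class computed alike: add the class's median to the barrier at M06-2X/def2-TZVP and allow for 0.5 kcal/mol: in eight of ten or more of these steps the sum lay that near the barrier at ωB97M-V/def2-TZVP. This step's own sum, 8.4 kcal/mol, misses its barrier at ωB97M-V/def2-TZVP by 0.3 kcal/mol: within the allowance; with nothing added the two barriers lie 0.9 kcal/mol apart; this step is one of the 188 steps counted.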